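Which bond does this step make, and what sits on the atoms that make it?

On the left of `C/[N:5]=[CH:3]/[CH-:4][N+:9]#[C:2]c1ccccc1Cl>>C[n:5]1[cH:3][cH:4][n:9][c:2]1-c1ccccc1Cl`, a methyl group sits on N5 and an ortho-chlorophenyl group sits on C2. As drawn, from left to right, this step is a ring closure of a C-imidoyl nitrile ylide to an imidazole.

Take the reactant first, `C/[N:5]=[CH:3]/[CH-:4][N+:9]#[C:2]c1ccccc1Cl`. It is an open chain. N5 is double-bonded to C3, C3 is single-bonded to C4, C4 is single-bonded to N9, and N9 is triple-bonded to C2. C3 and C4 each carry one hydrogen. Formal charges stand on two neighbouring atoms, minus on C4 and plus on N9, and the molecule as a whole is neutral. The chlorine stands on the benzene carbon next to the one attached to C2.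

Now the product, `C[n:5]1[cH:3][cH:4][n:9][c:2]1-c1ccccc1Cl`. It is a five-membered ring of N5, C3, C4, N9 and C2, with no formal charges. The new bond is C2-N5, and it closes the ring. No bond between two atoms is gone. Written with localised bonds, the ring has its double bonds at C4-C3 and C2-N9. C4-C3 gains double-bond character, C3-N5 drops to a single bond, and C2-N9 goes from triple to double.

A reaction energy is the difference between the reactant and the product, each at its lowest located minimum; electronic energies in the gas phase are used throughout; the geometries come from B3LYP-D3(BJ)/def2-SVP and stay the same at both levels. This step's reaction energy is -64.3 kcal/mol at M06-2X/def2-TZVP and -66.6 kcal/mol at ωB97M-V/def2-TZVP, a shift of -2.3 kcal/mol. In this class, with 77 steps counted, the same change of level shifts the reaction energy by -1.7 kcal/mol in the median, by -2.6 kcal/mol to -1.3 kcal/mol in eight of ten; among those counted, this step lies inside that span. On a further step of the class, the class's rule gives that step's reaction energy at ωB97M-V/def2-TZVP as the one at M06-2X/def2-TZVP less 1.7 kcal/mol; 0.9 kcal/mol is the margin (how far that span reaches from its median); the margin tells how well the one level can stand in for the other in this class, not how accurate either is; in this class the margin exceeds half of the median shift (0.9 kcal/mol against 1.7 kcal/mol): eight of ten counted steps shift the same way, by anything from -2.6 kcal/mol to -1.3 kcal/mol, so the rule gives the direction rather than the size. Applied to this step, the rule turns -64.3 kcal/mol into -66.0 kcal/mol (less 1.7 kcal/mol); at ωB97M-V/def2-TZVP the calculation gives -66.6 kcal/mol, a gap of 0.6 kcal/mol, inside the margin; if the 1.7 kcal/mol is left out, the gap comes to 2.3 kcal/mol.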